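The bonds to make and break can be read off `CC(=O)OC[C@@]1(C)CC/[C:3](=[O+:2]/[O-:9])[CH2:5]C1>>CC(=O)OC[C@@]1(C)CC[C:3]([O:2][OH:9])=[CH:5]C1`: H5-O9 forms and H5-C5 breaks.

The step drawn here, read from left to right, is a 1,4-shift of a hydrogen from the syn alkyl group of a carbonyl oxide to its end oxygen.

What else do the drawn structures change? C5-C3 rises to a double bond and C3-O2 drops to a single bond. The formal charges on O2 and O9 are gone in the product, where O9 carries the former H5 at the end of a chain of two oxygens on C3.

Which groups stand near the reacting atoms? C3 and C5 are neighbours in a six-membered carbon ring. C5 bears two hydrogens, H5 among them, and has no other substituent. The ring carbon opposite C3 carries a methyl group and a methylene bearing the ester group.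

Where does H5 stand on its way from C5 to O9? The optimised end structures have H5-C5 at 1.10 Å at the reactant end of the path and H5-O9 at 0.97 Å at the product end of the path. Between them lies a saddle point with a single imaginary frequency of 1548i cm-1 and H5-O9 at 1.38 Å and H5-C5 at 1.34 Å at the transition state.

How far has each bond come at that point? By bond order is meant the Wiberg bond order in the IAO basis, by charge the IAO charge, at B3LYP-D3(BJ)/def2-SVP. The saddle point has an H5-O9 bond order of 0.36 at the transition state and an H5-C5 bond order of 0.50. In the calculation, H5-O9 has covered 40% of the way to its product bond order, and H5-C5 has covered 44% of the way to its product bond order. At the transition state, H5-C5 and H5-O9 are about equally far along.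

And the two bonds around C3? They stand at a C5-C3 bond order of 1.31 at the transition state and a C3-O2 bond order of 1.32.

How does charge shift at the two ends of the moving hydrogen? C5 starts with a charge of -0.28 e on C5 at the reactant end of the path and has a charge of -0.34 e on C5 at the transition state. O9 starts with a charge of -0.46 e on O9 at the reactant end of the path and has a charge of -0.40 e on O9 at the transition state.

Where between reactant and product does the saddle point lie? The two forming and breaking bonds have made 42% of their change in bond order on average, and the transition state is central. Along the path the bonds change in one stage.

How high is the climb to this point? Unless the sentence names something else, read every energy as free energy (low modes after Grimme, 1 atm) at ωB97M-V/def2-TZVP on geometries from B3LYP-D3(BJ)/def2-SVP in the gas phase and every barrier as measured from the minimum at the reactant end of the path. The calculation gives a barrier of 12.7 kcal/mol at ωB97M-V/def2-TZVP//B3LYP-D3(BJ)/def2-SVP in the gas phase, in free energy (low modes after Grimme, 1 atm), above the minimum at the reactant end of the path.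

Where does the step end? The path closes with a reaction energy of -21.8 kcal/mol at ωB97M-V/def2-TZVP//B3LYP-D3(BJ)/def2-SVP in the gas phase, in free energy (low modes after Grimme, 1 atm), between the minima at the two ends of the path.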